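Start with the bonds that have to be made and broken in `Fc1ccc(/[CH:7]=[CH:1]/[CH:5]=[CH:9]\[CH:2]=[CH:10]/[CH:11]=[CH2:6])cc1>>Fc1ccc([C@@H:7]2[CH2:6]\[CH:11]=[CH:10]/[CH:2]=[CH:9]\[CH:5]=[CH:1]/2)cc1`. C6-C7 forms, and as drawn no bond breaks. Now walk along the chain from C7 to C6: C1-C7, C9-C5, C10-C2 and C6-C11 each drop to a single bond, while C5-C1, C2-C9 and C11-C10 each rise to a double bond. The ring in the product has eight atoms. What sits on the two ends? C6 is a bare methylene end, and C7 carries one hydrogen and an aryl ring with fluorine para to the chain.

How close do C6 and C7 get at the transition state? The saddle point has C6-C7 measuring 2.26 Å at the transition state, against C6-C7 measuring 1.54 Å at the product end of the path. To go further, you need a measure of bonding: by bond order is meant the Wiberg bond order in the IAO basis, by charge the IAO charge, at B3LYP-D3(BJ)/def2-SVP. How far has the new bond come? The optimised saddle point holds C6-C7 with a bond order of 0.33 at the transition state, and C6-C7 has made 30% of its change in bond order. For the path as a whole, the saddle point is early. And the chain? Next to C7 you find C1-C7 with a bond order of 1.40 at the transition state and C5-C1 with a bond order of 1.41. Next to C6 you find C6-C11 with a bond order of 1.49 and C11-C10 with a bond order of 1.38.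

Does charge move on to either end as the two meet? At the methylene end you read -0.26 e on C6 at the reactant end of the path and -0.24 e on C6 at the transition state. At the aryl end you read -0.10 e on C7 at the reactant end of the path and -0.10 e on C7 at the transition state.

Now you can name the step and turn to its energy. As drawn, from left to right, this step is an 8 pi electrocyclic ring closure of an octatetraene. The barrier is counted from the lowest conformer of the tetraene; the reactant end of the computed path is a coiled form of the chain that lies above that conformer, so a height counted from that end is smaller and is not the barrier of the reaction. For the energies, unless something else is named, an energy here is an enthalpy at ωB97M-V/def2-TZVP on geometries from B3LYP-D3(BJ)/def2-SVP in the gas phase and a barrier is counted from the reactant at its lowest located minimum. How high is the climb? The calculation gives a 15.6 kcal/mol barrier above the reactant at its lowest located minimum, in enthalpy at ωB97M-V/def2-TZVP//B3LYP-D3(BJ)/def2-SVP in the gas phase. And where does the step end? The eight-membered ring lies at a reaction energy of -9.7 kcal/mol between the reactant and the product, each at its lowest located minimum, in enthalpy at ωB97M-V/def2-TZVP//B3LYP-D3(BJ)/def2-SVP in the gas phase.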